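Student: What number do I quote as the barrier of this step?

Tutor: Let us take it from the bonds, reading them off `O=[C:4]=[C:2](F)F.C[C:9]#[C:7]C(F)F>>C[C:9]1=[C:7](C(F)F)[C:4](=O)[C:2]1(F)F`. C2-C9 forms and C4-C7 forms. C2-C4, double in the ketene, is single in the product. C7-C9, triple in the alkyne, is double in the product. Now place the groups. C2 carries the two fluorine atoms, C4 keeps its oxygen as the ring carbonyl, C7 carries the difluoromethyl group and C9 carries the methyl group. The product holds a ring of four carbon atoms with one carbon-carbon double bond in it.

As drawn, from left to right, this step is a [2+2] cycloaddition of a ketene with an alkyne to a cyclobutenone.

Now to your question. Between the two ends of the path lies a saddle point, and a barrier is the difference between its energy and the energy of some starting point. So some plain questions come before any value. Which kind of energy is meant? Counted from which starting point? With which method, and in which surroundings? How far does the value move when one of these choices moves? The way to find out is to fix one set of choices and then vary one thing at a time.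

We begin from one fixed set: what follows is electronic energy at ωB97M-V/def2-TZVP on geometries from B3LYP-D3(BJ)/def2-SVP in the gas phase, with each barrier counted from the complex of the two partners, wherever nothing else is named. In the calculation, this step has a 10.8 kcal/mol barrier above the complex of the two partners, in electronic energy at ωB97M-V/def2-TZVP//B3LYP-D3(BJ)/def2-SVP in the gas phase.

Is that the one value you will meet for this saddle point? Keep the structures fixed and ask what the method alone does. Level after level on the same structures (the saddle point and the minima on both sides, from B3LYP-D3(BJ)/def2-SVP), the barrier in electronic energy above the complex of the two partners in the gas phase reads 8.0 kcal/mol at B3LYP-D3(BJ)/def2-SVP, 10.0 kcal/mol at M06-2X/6-311+G(d,p), 9.0 kcal/mol at M06-2X/6-31G(d), 5.5 kcal/mol at PBE0-D3(BJ)/def2-TZVP and 10.8 kcal/mol at ωB97M-V/def2-TZVP.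

How does each method stand beside the one that supplied the geometries? Let us go through them patiently, in turn. Set against B3LYP-D3(BJ)/def2-SVP, M06-2X/6-311+G(d,p)//B3LYP-D3(BJ)/def2-SVP raises the barrier, counted from the complex of the two partners, by 2.0 kcal/mol; both barriers are in electronic energy in the gas phase. Next, set against B3LYP-D3(BJ)/def2-SVP, M06-2X/6-31G(d)//B3LYP-D3(BJ)/def2-SVP moves the barrier, counted from the complex of the two partners, by 1.0 kcal/mol: the two values count as about the same; both barriers are in electronic energy in the gas phase. The third comparison runs the same way: set against B3LYP-D3(BJ)/def2-SVP, PBE0-D3(BJ)/def2-TZVP//B3LYP-D3(BJ)/def2-SVP lowers the barrier, counted from the complex of the two partners, by 2.5 kcal/mol; both barriers are in electronic energy in the gas phase.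

The last thing varied here is the surroundings, with the method held at the one that made the geometries. Take one solvent with its two continuum models. At B3LYP-D3(BJ)/def2-SVP, in electronic energy, a conductor-like polarizable continuum model of toluene in place of the gas phase lowers the barrier, counted from the complex of the two partners, by 1.1 kcal/mol. With the second model, at B3LYP-D3(BJ)/def2-SVP, in electronic energy, the SMD (solvation model based on density) continuum model of toluene in place of the gas phase lowers the barrier, counted from the complex of the two partners, by 1.2 kcal/mol. Now the other solvent. At B3LYP-D3(BJ)/def2-SVP, in electronic energy, a conductor-like polarizable continuum model of acetonitrile in place of the gas phase lowers the barrier, counted from the complex of the two partners, by 2.0 kcal/mol. Its second model comes last: at B3LYP-D3(BJ)/def2-SVP, in electronic energy, the SMD (solvation model based on density) continuum model of acetonitrile in place of the gas phase lowers the barrier, counted from the complex of the two partners, by 2.1 kcal/mol.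

And where does the step lead, once the saddle point is passed? The geometry method returns a reaction energy of -68.6 kcal/mol between the minima at the two ends of the path, in electronic energy at B3LYP-D3(BJ)/def2-SVP in the gas phase. The step has a reaction energy of -70.5 kcal/mol between the minima at the two ends of the path, in electronic energy at ωB97M-V/def2-TZVP//B3LYP-D3(BJ)/def2-SVP in the gas phase.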